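The forecaster saw two structures and the list of bonds that change. It saw no number of the calculation. The reaction before it was `O=[C:2]1[CH:4]=[C:1](c2ccoc2)[C@H:8]1Cl>>O=[C:2]=[CH:4]/[C:1](c1ccoc1)=[CH:8]/Cl`. As drawn, from left to right, this step is an electrocyclic ring opening of a cyclobutenone to a vinylketene.

What do the structures themselves say? The reactant has a four-membered ring of C2, C4, C1 and C8. C2 carries the carbonyl oxygen, C1 carries the furan ring and C8 carries the chlorine. C4 and C1 share the ring double bond. On the way to the product C2-C8 breaks, so the ring opens. C2-C4 rises to a double bond, C1-C8 rises to a double bond and C4-C1 drops to a single bond. C2 ends up as the central carbon of the ketene, and C8 keeps its chlorine as the end of a new alkene.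

What should the barrier be? The forecaster reasoned that the carbonyl carbon would take part in the reorganization. It thought the ketene in the product would be stabilized, and it expected the ring to open readily for that reason. The furan ring on C1 should lower the barrier modestly by delocalizing the developing pi character at C1. The chlorine on C8 should help a little through donation from a lone pair into the breaking bond. The forecaster concluded that the barrier would sit somewhat below that of the unsubstituted cyclobutenone.

What should the transition state look like? The forecaster pictured C2-C8 stretched well past a normal single bond and still short of broken. It guessed one value for that length. The forecaster judged that the transition state would be neither especially early nor late, and it expected a central saddle point.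

Does a saddle point link the two ends? The calculation locates one with a single imaginary frequency of 539i cm-1, and the path runs in one stage.

How long is the breaking bond there? The optimised structures take it from C2-C8 measuring 1.57 Å at the reactant end of the path to C2-C8 measuring 2.12 Å at the transition state. The forecast of 2.12 Å for C2-C8 was exactly right, which counts as a hit.

How far have the bonds come at that point? The charges are IAO charges and the bond orders are of Wiberg's kind, in the IAO basis, at B3LYP-D3(BJ)/def2-SVP. The breaking bond shows a bond order of 0.39 for C2-C8 at the transition state. Beside it stand a bond order of 1.36 for C2-C4, a bond order of 1.29 for C1-C8 and a bond order of 1.32 for C4-C1. C2-C8 stands at 59% of its change in bond order. The blind forecast that the transition state would be central holds: the saddle point is central.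

What happens to the charge on the two carbons of the breaking bond? The calculation assigns a charge of 0.37 e on C2 at the reactant end of the path and a charge of 0.40 e on C2 at the transition state. The other end of that bond has a charge of -0.15 e on C8 at the reactant end of the path and a charge of -0.25 e on C8 at the transition state.

What does the opening cost in energy? Barriers are counted from the minimum at the reactant end of the path; unless something else is named they are given in electronic energy, in the gas phase, at ωB97M-V/def2-TZVP//B3LYP-D3(BJ)/def2-SVP. Between the two ends of the path the calculation places a reaction energy in electronic energy between the minima at the two ends of the path at ωB97M-V/def2-TZVP//B3LYP-D3(BJ)/def2-SVP in the gas phase that comes to 4.2 kcal/mol.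

Does a continuum medium change the climb? Going from the gas phase to the SMD (solvation model based on density) continuum model of toluene at B3LYP-D3(BJ)/def2-SVP, in electronic energy, raises the barrier, counted from the reactant at its lowest located minimum, by 1.8 kcal/mol. Going from the gas phase to the SMD (solvation model based on density) continuum model of acetonitrile at B3LYP-D3(BJ)/def2-SVP, in electronic energy, raises the barrier, counted from the reactant at its lowest located minimum, by 2.7 kcal/mol.

How high is the barrier, then? With the saddle point and the minima on both sides kept as optimised at B3LYP-D3(BJ)/def2-SVP, the barrier in electronic energy above the minimum at the reactant end of the path in the gas phase comes to 23.3 kcal/mol at B3LYP-D3(BJ)/def2-SVP, 27.8 kcal/mol at ωB97X-D/6-311+G(d,p), 28.1 kcal/mol at ωB97X-D/def2-SVP, 26.9 kcal/mol at ωB97X-D/def2-TZVP and 26.5 kcal/mol at ωB97M-V/def2-TZVP. The blind forecast of 25.0 kcal/mol for the barrier in electronic energy above the minimum at the reactant end of the path at ωB97M-V/def2-TZVP//B3LYP-D3(BJ)/def2-SVP in the gas phase was 1.5 kcal/mol too low, which counts as a hit.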